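A: Take `Cc1cc[c:8](-[c:4]2[n:7][o:2][c:9](=O)[o:1]2)o1>>Cc1cc[c:8]([N:7]=[C:4]=[O:1])o1.O=[C:9]=[O:2]`. On the left, C4 carries a furan ring through C8, and the furan oxygen stands between C8 and the carbon that bears the methyl group. C4 also belongs to a five-membered ring with N7, O2, C9 and O1, and C9 carries a carbonyl oxygen.

B: Which bonds change?

A: C8-N7 forms, while C8-C4, N7-O2 and C9-O1 break. The furan ring ends up on N7, and C9 leaves with O2 and its carbonyl oxygen.

B: What do we call the step?

A: The step drawn here, read from left to right, is a loss of carbon dioxide from a dioxazolone to an isocyanate (the Lossen type).

B: From the structures, how high should the climb be, and how much energy should come out?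

A: The forecaster reasoned that N7-O2 was the weak point of the ring. It reasoned that an electron-rich furan ring enriched further by the methyl group would migrate readily. That migration should ease the bridged transition state and put the barrier at the low end for this fragmentation. The forecaster expected the very strong bonds of carbon dioxide and the isocyanate to make the step strongly downhill.

B: Then fix the convention and give me the height.

A: Here, energies are given in electronic energy at ωB97M-V/def2-TZVP//B3LYP-D3(BJ)/def2-SVP in the gas phase, unless something else is named, and a barrier is counted from the reactant at its lowest located minimum. The calculation puts the saddle point at a barrier of 43.3 kcal/mol in electronic energy above the reactant at its lowest located minimum at ωB97M-V/def2-TZVP//B3LYP-D3(BJ)/def2-SVP in the gas phase. The blind forecast of 30.0 kcal/mol for the barrier in electronic energy above the reactant at its lowest located minimum at ωB97M-V/def2-TZVP//B3LYP-D3(BJ)/def2-SVP in the gas phase came out 13.3 kcal/mol too low.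

B: And with vibrations included?

A: Zero-point energy brings a barrier of 40.4 kcal/mol in electronic energy with zero-point energy above the reactant at its lowest located minimum at ωB97M-V/def2-TZVP//B3LYP-D3(BJ)/def2-SVP in the gas phase.

B: What is the enthalpy of activation?

A: It is the heat taken up at constant pressure in going from the reactant to the saddle point. Here it comes to a barrier of 41.0 kcal/mol in enthalpy above the reactant at its lowest located minimum at ωB97M-V/def2-TZVP//B3LYP-D3(BJ)/def2-SVP in the gas phase.

B: Free energy next, please.

A: The harmonic treatment yields a barrier of 39.5 kcal/mol in free energy (harmonic, 1 atm) above the reactant at its lowest located minimum at ωB97M-V/def2-TZVP//B3LYP-D3(BJ)/def2-SVP in the gas phase. Changing the standard state yields a barrier of 39.5 kcal/mol in free energy (harmonic, 1 M) above the reactant at its lowest located minimum at ωB97M-V/def2-TZVP//B3LYP-D3(BJ)/def2-SVP in the gas phase.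

B: And the low modes?

A: Grimme's treatment yields a barrier of 39.7 kcal/mol in free energy (low modes after Grimme, 1 atm) above the reactant at its lowest located minimum at ωB97M-V/def2-TZVP//B3LYP-D3(BJ)/def2-SVP in the gas phase. With the other standard state there stands a barrier of 39.7 kcal/mol in free energy (low modes after Grimme, 1 M) above the reactant at its lowest located minimum at ωB97M-V/def2-TZVP//B3LYP-D3(BJ)/def2-SVP in the gas phase.

B: Where else can the count start?

A: The path has its own starting point, with a barrier of 42.6 kcal/mol in electronic energy above the minimum at the reactant end of the path at ωB97M-V/def2-TZVP//B3LYP-D3(BJ)/def2-SVP in the gas phase.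

B: Where does the step lead?

A: The path ends with a -42.1 kcal/mol reaction energy in electronic energy between the minima at the two ends of the path at ωB97M-V/def2-TZVP//B3LYP-D3(BJ)/def2-SVP in the gas phase. The geometry level has a -46.2 kcal/mol reaction energy in electronic energy between the minima at the two ends of the path at B3LYP-D3(BJ)/def2-SVP in the gas phase. The separate molecules show a -39.3 kcal/mol reaction energy in electronic energy between the separate, relaxed molecules of the two sides at ωB97M-V/def2-TZVP//B3LYP-D3(BJ)/def2-SVP in the gas phase. The blind forecast of -45.0 kcal/mol for the reaction energy in electronic energy between the separate, relaxed molecules of the two sides at ωB97M-V/def2-TZVP//B3LYP-D3(BJ)/def2-SVP in the gas phase came out 5.7 kcal/mol too low.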